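What sits on the reacting atoms, before any energy is allowed in? The reaction as drawn is `CS[CH:1]=[C:8]=O.CC(C)(C)OC[CH:4]=[O:9]>>CS[C@H:1]1[C:8](=O)[O:9][C@@H:4]1COC(C)(C)C`. On the left, C1 carries a methylthio group and a hydrogen and is double-bonded to C8, which in turn carries the ketene oxygen. In the partner, C4 is the aldehyde carbon: it carries a hydrogen and a methylene group bearing a tert-butoxy group, and it is double-bonded to O9. Two bonds form, C1-C4 and C8-O9. C1-C8 and C4-O9 each drop to a single bond. The product as drawn holds a four-membered ring of C1, C8, O9 and C4, with the methylthio group on C1 and the tert-butoxymethyl side chain on C4.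

The step drawn here, read from left to right, is a [2+2] cycloaddition of a ketene with a carbonyl compound to a beta-lactone.

What has to be known? How high is the barrier, what is the reaction energy, and how far does each number differ from level to level? The saddle point and the minima on both sides were optimised at B3LYP-D3(BJ)/def2-SVP, and every other level here is a single point on those geometries. The level is B3LYP-D3(BJ)/def2-SVP in the gas phase and the energies are given in electronic energy, unless something else is named; a barrier is counted from the separated molecules.

Start with the level of the geometry: how high is the barrier? The calculation gives a 14.9 kcal/mol barrier in electronic energy above the separated molecules at B3LYP-D3(BJ)/def2-SVP in the gas phase. For the two sides of the reaction it has a -32.9 kcal/mol reaction energy in electronic energy between the separate, relaxed molecules of the two sides at B3LYP-D3(BJ)/def2-SVP in the gas phase.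

What happens if the functional is kept and the basis set exchanged? That single point comes to a 14.3 kcal/mol barrier in electronic energy above the separated molecules at B3LYP-D3(BJ)/6-31G(d)//B3LYP-D3(BJ)/def2-SVP in the gas phase. Beside this barrier stands a -33.9 kcal/mol reaction energy in electronic energy between the separate, relaxed molecules of the two sides at B3LYP-D3(BJ)/6-31G(d)//B3LYP-D3(BJ)/def2-SVP in the gas phase. In electronic energy in the gas phase, the change from B3LYP-D3(BJ)/def2-SVP to B3LYP-D3(BJ)/6-31G(d)//B3LYP-D3(BJ)/def2-SVP moves the barrier, counted from the separated molecules, by 0.6 kcal/mol, which counts as about the same.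

And if functional and basis set are both exchanged? The next single point yields a 15.3 kcal/mol barrier in electronic energy above the separated molecules at PBE0-D3(BJ)/def2-TZVP//B3LYP-D3(BJ)/def2-SVP in the gas phase. For the reaction it has a -36.1 kcal/mol reaction energy in electronic energy between the separate, relaxed molecules of the two sides at PBE0-D3(BJ)/def2-TZVP//B3LYP-D3(BJ)/def2-SVP in the gas phase. In electronic energy in the gas phase, the change from B3LYP-D3(BJ)/def2-SVP to PBE0-D3(BJ)/def2-TZVP//B3LYP-D3(BJ)/def2-SVP moves the barrier, counted from the separated molecules, by 0.4 kcal/mol, which counts as about the same.

Two levels remain, each to be asked the same two questions. The first of them brings a 21.0 kcal/mol barrier in electronic energy above the separated molecules at ωB97M-V/def2-TZVP//B3LYP-D3(BJ)/def2-SVP in the gas phase. Its figure for the reaction is a -33.5 kcal/mol reaction energy in electronic energy between the separate, relaxed molecules of the two sides at ωB97M-V/def2-TZVP//B3LYP-D3(BJ)/def2-SVP in the gas phase. In electronic energy in the gas phase, the change from B3LYP-D3(BJ)/def2-SVP to ωB97M-V/def2-TZVP//B3LYP-D3(BJ)/def2-SVP raises the barrier, counted from the separated molecules, by 6.1 kcal/mol.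

What does the last level say? It brings a 21.7 kcal/mol barrier in electronic energy above the separated molecules at ωB97X-D/6-311+G(d,p)//B3LYP-D3(BJ)/def2-SVP in the gas phase. Its figure for the reaction is a -33.4 kcal/mol reaction energy in electronic energy between the separate, relaxed molecules of the two sides at ωB97X-D/6-311+G(d,p)//B3LYP-D3(BJ)/def2-SVP in the gas phase. In electronic energy in the gas phase, the change from B3LYP-D3(BJ)/def2-SVP to ωB97X-D/6-311+G(d,p)//B3LYP-D3(BJ)/def2-SVP raises the barrier, counted from the separated molecules, by 6.8 kcal/mol.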